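`CC(=O)[C@@H:2]1[CH:6]=[CH:1][CH2:4][O:9][S@:3]1=O>>CC(=O)/[CH:2]=[CH:6]/[CH:1]=[CH2:4].O=[S:3]=[O:9]`

`COC[C@@H:2]1[CH:6]=[CH:1][CH2:4][O:9][S@:3]1=O>>COC/[CH:2]=[CH:6]/[CH:1]=[CH2:4].O=[S:3]=[O:9]`

The two reactions drawn here belong to one class: read from left to right, each is a retro-hetero-Diels-Alder loss of sulfur dioxide from a sultine to a diene.

The single change between the two structures is the group on C2: an acetyl group in the acetyl member, a methoxymethyl group in the methoxymethyl member. The rest of the drawing is shared. Each reactant is a sultine, a six-membered ring running C2, C6, C1, C4, O9, S3 and closing back onto C2. C6-C1 is the ring's carbon-carbon double bond, and S3 also carries an oxygen outside the ring, joined by a double bond.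

For both members, C2-S3 breaks and C4-O9 breaks in the same step, so the ring opens at two places. No new bond joins atoms that were apart. The remaining changes are in bonds already there: C6-C1 drops to a single bond, C2-C6 rises to a double bond, C1-C4 rises to a double bond, and O9-S3 rises to a double bond.

The varied group sits directly on C2, an atom that loses a bond. The products are sulfur dioxide, which holds S3 and O9, and an open-chain diene with double bonds C2-C6 and C1-C4. That diene has a methylene end at C4 and carries the varied group on C2.

The kind of energy and the medium stay the same throughout: electronic energy, in the gas phase; gaps of 1.0 kcal/mol or less are left uncalled; one set of geometries, from B3LYP-D3(BJ)/def2-SVP, serves both levels; either member's barrier starts from the reactant at its lowest located minimum.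

The acetyl member comes to a barrier of 15.0 kcal/mol at B3LYP-D3(BJ)/def2-SVP, the methoxymethyl member to one of 20.7 kcal/mol; the gap is 5.7 kcal/mol, and the lower barrier is the acetyl member's.

The acetyl member's barrier stands at 11.7 kcal/mol and the methoxymethyl member's at 15.8 kcal/mol at B3LYP-D3(BJ)/def2-TZVP; between the two lies a gap of 4.1 kcal/mol, the acetyl member being the lower.

Set against B3LYP-D3(BJ)/def2-SVP, B3LYP-D3(BJ)/def2-TZVP moves the acetyl member's barrier by -3.3 kcal/mol and the methoxymethyl member's by -4.9 kcal/mol; the methoxymethyl member's barrier less the acetyl member's makes a gap of +5.7 kcal/mol before the change and of +4.1 kcal/mol after, a move of 1.6 kcal/mol.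

For the 240 pairs counted in this class, which 221 reactions make up, the median size of a barrier's move is 4.4 kcal/mol, that of a gap's move 0.3 kcal/mol; 1.0 kcal/mol or less holds for eight of ten gaps; the order that is called at B3LYP-D3(BJ)/def2-SVP, in 117 pairs, stands at B3LYP-D3(BJ)/def2-TZVP in 105, is turned round in none and is too close to call in 12; this pair is among those counted.

With a further pair of the class in view, the gap at B3LYP-D3(BJ)/def2-TZVP is estimated as the gap at B3LYP-D3(BJ)/def2-SVP, plus or minus 1.0 kcal/mol in eight cases of ten; against a gap's 0.3 kcal/mol, a barrier's own median move is 4.4 kcal/mol: twice as much or more; these numbers leave aside how near either level comes to the truth.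

This pair's own move of the gap, 1.6 kcal/mol, lies beyond the 1.0 kcal/mol of eight in ten; the acetyl member has the lower barrier at B3LYP-D3(BJ)/def2-SVP and at B3LYP-D3(BJ)/def2-TZVP alike: the order holds.

How often such an estimate holds was counted on some computed cases of the class; for further cases it may hold less often.

On the same geometries the more reliable ωB97M-V/def2-TZVP gives barriers of 22.0 kcal/mol for the acetyl member and 25.9 kcal/mol for the methoxymethyl member.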